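Here is our case for today: `n1c2c(nc(S(C)(=O)=O)[c:4]1[Cl:5])ccc(c2)OC.[O-:2][c:1]1ccc(cc1)F>>c1([c:4]([O:2][c:1]2ccc(cc2)F)nc2cc(OC)ccc2n1)S(=O)(=O)C.[Cl-:5]`. The forecaster reasoned that C4 would be strongly activated. It reasoned that the adjacent ring nitrogen could take up negative charge. It thought that the methylsulfonyl group on the neighbouring carbon would withdraw powerfully. It judged the 4-fluorophenoxide to be a moderate donor.

The change drawn is an attack by an anion on a halogen-bearing aromatic carbon. As drawn, C4-O2 forms and C4-Cl5 breaks. So what should you picture at the transition state? The forecaster reasoned that chloride would be a good leaving group, and it expected a nearly concerted passage. The forecaster reasoned that the ring would absorb much of the charge before chloride departs, so it guessed that C4-Cl5 would be only moderately stretched. It expected C4-O2 to stay long in a fairly early structure.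

And how high should the barrier be? The forecaster argued that charge would merely move between two delocalised systems in the gas phase. It judged the electronic cost to be low given the activation. It also expected a price for giving up favourable ion-ring contact and for a little lost entropy in the soft modes.

Now you can open the calculation. Both energies and geometries come from a neural network potential, OrbMol v2. For this case, barriers start from the two partners' complex, as gas-phase free energy (298 K and 1 atm, Grimme's treatment of low modes).

Take the height first. The computation yields a barrier of 10.6 kcal/mol. The blind forecast of 7.0 kcal/mol for the barrier proved 3.6 kcal/mol too low. For the step as a whole, you can write down a -20.0 kcal/mol reaction energy, from one end of the path to the other, with the products still together as one complex. Just one starting arrangement and conformer of the partners was followed.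

Next, turn to the geometry, and one definition before you read it: GFN2-xTB provided the Wiberg bond orders and the charges. What does the forming bond look like? The saddle point carries a C4-O2 bond order of 0.44 in the transition state and C4-O2 at 1.83 Å at the saddle point. The forecast of 1.90 Å for C4-O2 ended up 0.07 Å too long. In the product you find C4-O2 at 1.35 Å at the end of the path.

What about the other bond at O2? The calculation yields a C1-O2 bond order of 1.18 at the saddle.

Which way has charge moved between the partners? The 4-fluorophenoxide has given up electron density at the saddle point, and the substrate has taken up electron density at the transition state.

And the bond to chlorine? In the reactant you find C4-Cl5 measuring 1.73 Å at the start of the path. The saddle point carries a C4-Cl5 bond order of 0.92 in the transition state and C4-Cl5 at 1.77 Å at the saddle. The forecast of 1.93 Å for C4-Cl5 was 0.16 Å too long. The potential mimics ωB97M-V in def2-TZVPD. To match DFT on steps of this kind, the energy of the saddle point was lowered by three tenths of a kcal/mol.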